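`O=C(C(F)(F)F)/[CH:5]=[S+:2]/[O-:3].FC(F)C[C:6]#[CH:9]`

I have two bonds to make, C5-C9 and O3-C6, in `O=C(C(F)(F)F)/[CH:5]=[S+:2]/[O-:3].FC(F)C[C:6]#[CH:9]>>O=C(C(F)(F)F)[C@H:5]1[S:2][O:3][C:6](CC(F)F)=[CH:9]1`. No bond has to break as drawn. C5 carries the trifluoroacetyl group and a hydrogen, and it is double-bonded to S2. S2 carries O3, with the positive charge on S2 and the negative charge on O3. C6 and C9 are the two alkyne carbons: C6 holds the difluoroethyl chain, C9 its hydrogen. I commit to the connections: C5 joins C9, O3 joins C6. C5-S2 drops to a single bond. C9-C6 stands triple on the left and double on the right. The product ring has five atoms: C5, S2, O3, C6 and C9. The step drawn here, read from left to right, is a 1,3-dipolar cycloaddition of a sulfine (a thiocarbonyl oxide) to an alkyne. This sulfine has two forms, and this step starts from the one with the larger group on carbon across from the oxygen; its barrier and reaction energy count from that form alone.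

At the saddle point the reacting atoms form a ring of five atoms. I take that saddle point and the minima on both sides as optimised at B3LYP-D3(BJ)/def2-SVP, in gas phase. Every other level is a single point on those structures. How high is the barrier at each level? What energy separates the two sides? How far does each level stand from the geometry's own?

I fix my reference now: unless something else is named, barriers are counted from the separated molecules and given in electronic energy, in the gas phase, at B3LYP-D3(BJ)/def2-SVP. My starting value is an 8.6 kcal/mol barrier in electronic energy above the separated molecules at B3LYP-D3(BJ)/def2-SVP in the gas phase. I take the next level and get an 8.3 kcal/mol barrier in electronic energy above the separated molecules at B3LYP-D3(BJ)/6-31G(d)//B3LYP-D3(BJ)/def2-SVP in the gas phase. The third level comes to a 12.5 kcal/mol barrier in electronic energy above the separated molecules at M06-2X/6-31G(d)//B3LYP-D3(BJ)/def2-SVP in the gas phase. Its partner on the other basis set has a 20.5 kcal/mol barrier in electronic energy above the separated molecules at M06-2X/def2-TZVP//B3LYP-D3(BJ)/def2-SVP in the gas phase. The last functional, on its two basis sets, gives a 14.1 kcal/mol barrier in electronic energy above the separated molecules at ωB97X-D/def2-SVP//B3LYP-D3(BJ)/def2-SVP in the gas phase. The final entry is a 22.7 kcal/mol barrier in electronic energy above the separated molecules at ωB97X-D/def2-TZVP//B3LYP-D3(BJ)/def2-SVP in the gas phase.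

Now the two ends of the step, level by level in that order. I start from a -65.6 kcal/mol reaction energy in electronic energy between the separate, relaxed molecules of the two sides at B3LYP-D3(BJ)/def2-SVP in the gas phase. Next I write down a -64.2 kcal/mol reaction energy in electronic energy between the separate, relaxed molecules of the two sides at B3LYP-D3(BJ)/6-31G(d)//B3LYP-D3(BJ)/def2-SVP in the gas phase. The third level has a -70.1 kcal/mol reaction energy in electronic energy between the separate, relaxed molecules of the two sides at M06-2X/6-31G(d)//B3LYP-D3(BJ)/def2-SVP in the gas phase. Its partner comes to a -54.1 kcal/mol reaction energy in electronic energy between the separate, relaxed molecules of the two sides at M06-2X/def2-TZVP//B3LYP-D3(BJ)/def2-SVP in the gas phase. The fifth level gives a -70.2 kcal/mol reaction energy in electronic energy between the separate, relaxed molecules of the two sides at ωB97X-D/def2-SVP//B3LYP-D3(BJ)/def2-SVP in the gas phase. I close this list with a -51.7 kcal/mol reaction energy in electronic energy between the separate, relaxed molecules of the two sides at ωB97X-D/def2-TZVP//B3LYP-D3(BJ)/def2-SVP in the gas phase.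

Now I set each barrier against the geometry's own level. I start with the pair that shares a functional: going from B3LYP-D3(BJ)/def2-SVP to B3LYP-D3(BJ)/6-31G(d)//B3LYP-D3(BJ)/def2-SVP, in electronic energy in the gas phase, moves the barrier, counted from the separated molecules, by 0.3 kcal/mol: the two values count as about the same. On to the third level: going from B3LYP-D3(BJ)/def2-SVP to M06-2X/6-31G(d)//B3LYP-D3(BJ)/def2-SVP, in electronic energy in the gas phase, raises the barrier, counted from the separated molecules, by 3.9 kcal/mol. I take its partner: going from B3LYP-D3(BJ)/def2-SVP to M06-2X/def2-TZVP//B3LYP-D3(BJ)/def2-SVP, in electronic energy in the gas phase, raises the barrier, counted from the separated molecules, by 11.9 kcal/mol. The fifth level is next: going from B3LYP-D3(BJ)/def2-SVP to ωB97X-D/def2-SVP//B3LYP-D3(BJ)/def2-SVP, in electronic energy in the gas phase, raises the barrier, counted from the separated molecules, by 5.5 kcal/mol. One comparison remains: going from B3LYP-D3(BJ)/def2-SVP to ωB97X-D/def2-TZVP//B3LYP-D3(BJ)/def2-SVP, in electronic energy in the gas phase, raises the barrier, counted from the separated molecules, by 14.1 kcal/mol.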